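`CC[N+:3](=[CH2:2])[O-:8].CC(C)[C:4]#[C:6]C`

The question is this: when the group on C4 of an alkyne varies across four members, how high is the barrier of the ring closure with one nitrone, and which other computed quantities change from member to member?

The answer starts at the reacting atoms. The nitrone is `[CH2:2]=[N+:3]([O-:8])CC` in every member. Its methylene end C2 is double-bonded to N3, and N3 carries the ethyl group and O8. N3 bears a formal positive charge and O8 a formal negative one. In the alkyne, C6 carries a methyl group and C4 carries the group that varies. The isopropyl member shows the reaction as drawn: `CC[N+:3](=[CH2:2])[O-:8].CC(C)[C:4]#[C:6]C>>CC[N:3]1[CH2:2][C:6](C)=[C:4](C(C)C)[O:8]1`. Two bonds form, C2-C6 and O8-C4. C2-N3 drops to a single bond, and the triple bond C6-C4 becomes a double bond. At the transition state the reacting atoms C2, N3, O8, C4 and C6 form a ring of five atoms, in all four members.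

The difference between the members lies in one place. The alkynes are `C[C:6]#[C:4]C(C)C` with the isopropyl group, `C[C:6]#[C:4]C1OCCO1` with the 1,3-dioxolan-2-yl group, `C[C:6]#[C:4]C1CCC1` with the cyclobutyl group and `C[C:6]#[C:4]COC(C)=O` with the acetoxymethyl group. Each group is bonded directly to C4, the carbon that takes up O8, and in each the atom on C4 is a carbon. C6, the other alkyne carbon, takes up C2 and keeps its methyl group throughout.

As drawn, the groups fall into two pairs. The isopropyl and cyclobutyl groups hold carbon and hydrogen alone. In the isopropyl group the carbon on C4 bears two methyl groups, and in the cyclobutyl group that carbon belongs to a four-membered ring. The other pair holds oxygen. In the 1,3-dioxolan-2-yl group the carbon on C4 bears both oxygen atoms of a five-membered ring, and in the acetoxymethyl group the carbon on C4 is a methylene joined to the single-bonded oxygen of an ester group. A second division cuts across these pairs: three groups reach C4 through a carbon with one hydrogen, and the acetoxymethyl group reaches it through a carbon with two.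

Three questions are open. How high is each barrier? Does the reaction energy shift from member to member? What does the transition state show in its new bonds, its C2-C6 distance and its charges?

The barriers come next. Unless something else is named, barriers are counted from the complex of the two partners and given in electronic energy, in the gas phase, at ωB97M-V/def2-TZVP//B3LYP-D3(BJ)/def2-SVP. Setting the isopropyl member beside the 1,3-dioxolan-2-yl member, the barrier in electronic energy above the complex of the two partners at ωB97M-V/def2-TZVP//B3LYP-D3(BJ)/def2-SVP in the gas phase for the isopropyl member, 20.2 kcal/mol, is higher than that for the 1,3-dioxolan-2-yl member, 18.4 kcal/mol. For the remaining pair, the barrier in electronic energy above the complex of the two partners at ωB97M-V/def2-TZVP//B3LYP-D3(BJ)/def2-SVP in the gas phase for the cyclobutyl member, 19.4 kcal/mol, and that for the acetoxymethyl member, 18.8 kcal/mol, are about the same. The calculation places the four within a range of 1.8 kcal/mol between the lowest and the highest value of the barrier in electronic energy above the complex of the two partners at ωB97M-V/def2-TZVP//B3LYP-D3(BJ)/def2-SVP in the gas phase in the series. Beside it stands a range of 1.9 kcal/mol between the lowest and the highest value of the barrier in electronic energy above the complex of the two partners at B3LYP-D3(BJ)/def2-SVP in the gas phase in the series.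

Which other quantity shifts with the member? The energy between the two ends of the path is the one to take up now.

In rising order of the reaction energy in electronic energy between the minima at the two ends of the path at ωB97M-V/def2-TZVP//B3LYP-D3(BJ)/def2-SVP in the gas phase: the 1,3-dioxolan-2-yl member, -44.6 kcal/mol; the cyclobutyl member, -43.4 kcal/mol, and the acetoxymethyl member, -43.0 kcal/mol, about the same; the isopropyl member, -41.5 kcal/mol.

Now the transition state itself. Bond orders are Wiberg bond orders in the IAO basis and charges are IAO charges, at B3LYP-D3(BJ)/def2-SVP. The transition state is early in all four members. How far has each new bond come, member by member? C2-C6 stands at 36% of its change in bond order at the transition state of the isopropyl member, and O8-C4 stands at 28% of its change in bond order. C2-C6 stands at 35% of its change in bond order at the transition state of the 1,3-dioxolan-2-yl member, and O8-C4 stands at 29% of its change in bond order. C2-C6 stands at 36% of its change in bond order at the transition state of the cyclobutyl member; O8-C4 stands at 27% of its change in bond order. C2-C6 stands at 36% of its change in bond order at the transition state of the acetoxymethyl member; O8-C4 stands at 28% of its change in bond order.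

What does the contact between C2 and C6 measure at this point? The optimised structures have a C2-C6 distance of 2.15 Å at the transition state of the isopropyl member and a C2-C6 distance of 2.18 Å at the transition state of the 1,3-dioxolan-2-yl member. Next stand a C2-C6 distance of 2.15 Å at the transition state of the cyclobutyl member and a C2-C6 distance of 2.15 Å at the transition state of the acetoxymethyl member.

The charges remain, beginning at the atom that carries the varied group.

In rising order of the charge on C4 at the transition state: the 1,3-dioxolan-2-yl member, -0.05 e; the acetoxymethyl member, -0.02 e, and the cyclobutyl member, 0.00 e, and the isopropyl member, 0.00 e, about the same.

O8 is the atom that bonds to that carbon, and it carries a charge of -0.46 e on O8 at the transition state of the isopropyl member and a charge of -0.43 e on O8 at the transition state of the 1,3-dioxolan-2-yl member. The other pair of members has a charge of -0.46 e on O8 at the transition state of the cyclobutyl member and a charge of -0.44 e on O8 at the transition state of the acetoxymethyl member. The methyl-bearing carbon of the alkyne shows a charge of -0.11 e on C6 at the transition state of the isopropyl member and a charge of -0.08 e on C6 at the transition state of the 1,3-dioxolan-2-yl member. The same atom in the remaining two members has a charge of -0.10 e on C6 at the transition state of the cyclobutyl member and a charge of -0.08 e on C6 at the transition state of the acetoxymethyl member.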